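The question: which bonds must be made and broken in the step `CC(C)c1cc[c:6](-[c:3]2[n:9][o:4][c:5](=O)[o:7]2)cn1>>CC(C)c1cc[c:6]([N:9]=[C:3]=[O:7])cn1.O=[C:5]=[O:4]`, and what is each molecule on its two sides? The step drawn here, read from left to right, is a loss of carbon dioxide from a dioxazolone to an isocyanate (the Lossen type). One bond has to form, C6-N9, and three have to break: C6-C3, N9-O4 and C5-O7. The reactant `CC(C)c1cc[c:6](-[c:3]2[n:9][o:4][c:5](=O)[o:7]2)cn1` is a pyridine with two substituents: an isopropyl group on the ring carbon next to the ring nitrogen and, para to that carbon, a five-membered heterocycle on C6. Around this heterocycle the atoms run C3, N9, O4, C5, O7 and back to C3. C3 is the atom through which the heterocycle is attached to C6, and C5 carries a carbonyl oxygen outside the ring. One product, `CC(C)c1cc[c:6]([N:9]=[C:3]=[O:7])cn1`, is a pyridine whose C6 bears the isocyanate group, a chain of N9, C3 and O7 joined by two double bonds. In the reactant O7 is bonded to both C3 and C5; on the product side it is bonded to C3 alone, and C3-O7 rises to a double bond. The other product, `O=[C:5]=[O:4]`, is carbon dioxide, built from C5, O4 and the carbonyl oxygen of the reactant. O4 has lost its partner N9 and is bonded to C5 alone, and O4-C5 rises to a double bond. A single level serves throughout, B3LYP-D3(BJ)/def2-SVP in the gas phase, for geometries and harmonic frequencies too; a reaction energy here is the product side's energy less the reactant side's, taken between the separate, relaxed molecules of the two sides; the class is one in which one molecule becomes two. In electronic energy the reaction energy is -41.3 kcal/mol, with zero-point energy -44.0 kcal/mol: this step's correction comes to -2.7 kcal/mol. The correction is a change in zero-point energy, the energy that every vibration keeps even at absolute zero: two molecules made from one have fewer vibrations together than the one had. Class aside, over 8,144 computed steps in which one molecule becomes two, none larger than 24 non-hydrogen atoms, -3.8 kcal/mol is the median correction, and from -5.0 kcal/mol to -2.4 kcal/mol lie four in five; for any such step of a class not counted here: take 3.8 kcal/mol off its electronic reaction energy; margin 1.4 kcal/mol. Counting this class alone, 256 steps give a median correction of -2.6 kcal/mol, four in five between -2.8 kcal/mol and -2.5 kcal/mol; the step told here stands inside that range. The class's rule gives a further step's reaction energy with zero-point energy as its electronic reaction energy less 2.6 kcal/mol, give or take 0.2 kcal/mol (how far that range reaches from its median); neither margin says how accurate a reaction energy is at this level: each measures the spread of the correction. For this step the coarser estimate is -45.1 kcal/mol, the computed value -44.0 kcal/mol: 1.1 kcal/mol away, inside the coarser rule's margin of 1.4 kcal/mol. The class's rule yields -41.3 kcal/mol less 2.6 kcal/mol, that is -43.9 kcal/mol, and leaves 0.1 kcal/mol to the computed -44.0 kcal/mol: inside the class's margin of 0.2 kcal/mol; of the two the class's rule lands nearer.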